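The discussion begins at the reactant end of the path, where the two partners stand as drawn: `c1cc([C:10]2=[CH:11][CH2:9][CH2:4][CH:1]=[CH:8]2)ccn1.[CH:12]#[CH:6]>>c1cc(-[c:10]2[cH:8][cH:1][cH:4][cH:9][cH:11]2)ccn1.[CH2:12]=[CH2:6]`. The partner on the left is `C1=CC(c2ccncc2)=CCC1`, a ring of six carbon atoms with a pyridine ring as its substituent, and the partner on the right is `C#C`, the alkyne. The step drawn here, read from left to right, is a transfer of two hydrogens from a cyclohexadiene to an alkyne, drawn as one step.

In the labelled ring, C9 and C4 are the two saturated carbons, and they are bonded to each other. C9 carries H9, and C4 carries H4. The ring's two drawn double bonds are C10-C11 and C1-C8, and the pyridine ring stands on C10. The alkyne brings C12 and C6, joined by a triple bond. Two bonds form, H9-C12 and H4-C6, and two break, H9-C9 and C4-H4. Each carbon of the alkyne thus receives one hydrogen, and each saturated ring carbon gives one up. On the right of the arrow, the labelled ring is drawn as a benzene ring, still bearing the pyridine ring, and C12-C6 is drawn as a double bond. The structures leave open where on the path the transition state lies, how high it stands, and how the four bonds are timed against each other.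

Throughout, unless something else is named, an energy here is an electronic energy at B3LYP-D3(BJ)/def2-SVP in the gas phase and a barrier is counted from the complex of the two partners. Further, by bond order is meant the Wiberg bond order in the IAO basis, by charge the IAO charge.

The atoms to watch on the climb are H9 and H4. 26% into the stretch of the path in which the bonds change, the electronic energy at B3LYP-D3(BJ)/def2-SVP in the gas phase stands at 19.6 kcal/mol above the complex of the two partners; H9-C12 is 1.75 Å long (bond order 0.10), H4-C6 is 1.77 Å long (0.10), H9-C9 is 1.12 Å long (0.82), C4-H4 is 1.12 Å long (0.83).

Where does the transition state lie? The transition state comes at 49% of the stretch of the path in which the bonds change. And how far have the four bonds gone at that point? The four forming and breaking bonds have made 34% of their change in bond order at the transition state, on average: by that measure (under 40% early, over 60% late) it is early; where it lies on the way, in per cent of the stretch, is another measure. How high does the saddle point stand? In the calculation it has a barrier that comes to 26.4 kcal/mol above the complex of the two partners, in electronic energy at B3LYP-D3(BJ)/def2-SVP in the gas phase. Beside it stands a barrier that comes to 36.4 kcal/mol above the complex of the two partners, in electronic energy at ωB97M-V/def2-TZVP//B3LYP-D3(BJ)/def2-SVP in the gas phase.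

Do the two forming bonds change together or one after the other? Along the path H9-C12 and H4-C6 change together. And the two breaking bonds? Along the path H9-C9 and C4-H4 change together.

Now look at C9 and C4, the carbons giving up H9 and H4, and at C12 and C6, the carbons taking them up. 74% into the stretch of the path in which the bonds change, the electronic energy at B3LYP-D3(BJ)/def2-SVP in the gas phase stands at 6.8 kcal/mol below the complex of the two partners; H9-C12 is 1.13 Å long (bond order 0.81), H4-C6 is 1.14 Å long (0.80), H9-C9 is 1.64 Å long (0.13), C4-H4 is 1.63 Å long (0.14). The point at 74% of that stretch is not the path's end: its energy stands 48.8 kcal/mol above the minimum at the product end of the path. The calculation gives a reaction energy that comes to -55.6 kcal/mol between the minima at the two ends of the path, in electronic energy at B3LYP-D3(BJ)/def2-SVP in the gas phase.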